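The two molecules as drawn are ethene and an enamine, a primary amino group sitting on the inner carbon of a propene unit: `C=[CH2:8].C=C(C)[NH2:7]>>C=C(C)[NH:7][CH:8]=C.[H][H]`. The products are a secondary amine carrying two alkenyl groups, and dihydrogen. Two bonds form, N7-C8 and H7-H8, and two bonds break, C8-H8 and N7-H7; the four reacting atoms make a ring of four at the transition state. In the calculation at either end of the path the molecules lie side by side in one complex.

Atom by atom, the IAO charge, at B3LYP-D3(BJ)/def2-SVP, in e at the reactant end of the path, then at the transition state, then at the product end: H8 0.14, -0.32, -0.01; C8 -0.28, -0.05, -0.03; N7 -0.49, -0.22, -0.27; H7 0.25, 0.23, 0.00. H8 is the vinylic hydrogen of ethene, bonded to C8 at the start and to H7 in the dihydrogen at the close; at the transition state H8 is more negative than at the reactant end of the path, by 0.46 e, and than at the product end, by 0.31 e. N7 is the amino nitrogen, held by the inner carbon of the propene unit with a methyl group next door, and among the named atoms N7 has become more positive by 0.27 e on the way to the transition state, more than any other.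

Bond by bond, the Wiberg order (IAO basis, at B3LYP-D3(BJ)/def2-SVP) at the reactant end of the path, the transition state, the product end: H7-H8 0.00, 0.20, 0.99; N7-C8 0.01, 0.90, 1.15; C8-H8 0.94, 0.37, 0.00; N7-H7 0.92, 0.62, 0.00. N7-C8 is the link that ties the nitrogen to the ethene carbon, H7-H8 the bond of the departing dihydrogen; of the bonds that form or break, N7-C8, which forms, has come furthest at the transition state, 78% of its change in bond order, and H7-H8, which forms, least, 20%. The synchronicity at the transition state is 0.70: it is counted over the bonds that form or break (H7-H8, N7-C8, C8-H8 and N7-H7), and 1 would mean that all of them have gone through the same share of their change in bond order. The Wiberg orders of an atom's own changing bonds, summed at the reactant end of the path, then at the transition state, then at the product end: H8 (H7-H8 and C8-H8): 0.94, 0.57, 0.99, with its lowest value at the transition state; N7 (N7-C8 and N7-H7): 0.93, 1.52, 1.15, with its highest value at the transition state. Where a labelled atom with two or more changing bonds is more negative at the transition state than at either end of the path, the sum of these bonds' orders is lowest at the transition state, by 0.10 or more against both ends, in 95 of every 100 such atoms in the steps computed for this set as this one was, neither lowest nor highest by that much in 5, and highest in 0; H8 belongs to the 95 with the lowest sum at the transition state.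

For this swap of a vinylic hydrogen for the amino nitrogen through the four-membered ring, the computed path has a barrier of 90.3 kcal/mol in electronic energy above the separated molecules at ωB97M-V/def2-TZVP//B3LYP-D3(BJ)/def2-SVP in the gas phase.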